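Read as drawn, the step is `[H]/N=[CH:4]\[N:9](O)N/[CH:8]=[N:3]\C>>[H]/N=[CH:4]\[N:3](C)[C@@H:8]1N[N:9]1O`. Four atoms carry labels, and what sits on them can be read off the structures. C4 bears one hydrogen and a double bond to a terminal nitrogen that itself carries a hydrogen; its third neighbour is N9. N9 bears a hydroxyl group, C4 and another nitrogen, which has no label and carries one hydrogen. That unlabelled nitrogen leads on to C8, which bears one hydrogen and stands in a double bond to N3, and N3 carries a methyl group. The reactant is an open chain with no ring, and its two carbon-nitrogen double bonds are separated by the link between N9 and the unlabelled nitrogen. Its class: steps of two public data sets, computed anew, in which bonds between the same elements form, break and change their order in the same pattern. Two bonds form and one breaks. N9-C8 forms, joining the hydroxyl-bearing nitrogen to the carbon two atoms along the chain. C4-N3 forms, joining the carbon of the terminal unit to the methyl-bearing nitrogen. N9-C4 breaks, so that terminal unit parts from N9 and ends up on N3. C8-N3 drops to a single bond. At the saddle point the reacting atoms N9, C4, N3 and C8 form a ring of four atoms. The product `[H]/N=[CH:4]\[N:3](C)[C@@H:8]1N[N:9]1O` holds a new three-membered ring, a diaziridine, made up of C8, N9 and the unlabelled nitrogen. N9 bears the hydroxyl group within that ring, C8 bears N3 outside it and is drawn with a defined configuration, and N3 now carries the methyl group, C8 and C4. Counted from the minimum at the reactant end of the path: electronic energies, gas phase, geometries from B3LYP-D3(BJ)/def2-SVP throughout. The barrier of this step: 79.2 kcal/mol at M06-2X/def2-TZVP; 79.9 kcal/mol at ωB97M-V/def2-TZVP; the move, +0.7 kcal/mol. Of its class 101 steps are computed alike: for them that move has a median of -0.8 kcal/mol, and eight of ten lie between -1.9 kcal/mol and +0.4 kcal/mol: this step lies over the upper end of that span. For a next step of this class computed alike: add the class's median to the barrier at M06-2X/def2-TZVP and allow for 1.2 kcal/mol: in eight of ten or more of these steps the sum lay that near the barrier at ωB97M-V/def2-TZVP. On this step itself 79.2 kcal/mol with the median added gives 78.4 kcal/mol, 1.5 kcal/mol from the 79.9 kcal/mol at ωB97M-V/def2-TZVP: outside that allowance; taken as it is, the barrier at M06-2X/def2-TZVP misses that at ωB97M-V/def2-TZVP by 0.7 kcal/mol; this step is one of the 101 steps counted.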